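Start with what stays the same: every bond survives this step, and both ends are drawn alike, as you see here: `[CH2:1]1[CH2:5][CH:2]([CH2:7][CH2:4][O:6]1)[n:3]1cnc2c1ncnc2/C=C/c1ccccc1`. Now read it with me. The core is a purine, a fused pair of aromatic rings carrying nitrogen atoms. One carbon of that core bears an alkene link of two carbons, and that link ends in a phenyl ring. The ring nitrogen N3 holds C2, and C2 belongs to a saturated ring, C5-C1-O6-C4-C7-C2. Walk around that ring and you find O6 opposite C2, with C1 and C4 beside the oxygen and C5 and C7 beside C2. Those four are plain methylene carbons, and C2 carries a single hydrogen next to N3. What moves, then? The motion is a tetrahydropyran ring moving out of its chair. The purine and its alkene arm travel together as one passenger on C2. Both energies and geometries were taken from OrbMol v2, which is a neural network potential. Now you must ask what the drawing leaves open. It gives you atoms and bonds, yet the shape of the ring and the place of N3 on C2 remain for you to find. What shapes does the ring take at the two ends of the step? From the chair the ring passes to a twist-boat. Where does N3 stand at the start? In the chair, N3 on C2 is equatorial. How deep is the ring's pucker along the way? The ring's puckering amplitude reads 0.58 Å in the transition structure, against 0.57 Å in the chair and 0.78 Å in the twist-boat. And what does the walk cost you? The zero is the starting minimum, with gas-phase electronic energy, except where stated. Leaving the chair, you climb a barrier of 10.6 kcal/mol in electronic energy, and the same climb carries a barrier of 10.1 kcal/mol in free energy at 298 K, Grimme's treatment of low modes. A single initial conformer stands behind the barrier. Where do you arrive? The end lies 4.8 kcal/mol above the start in electronic energy. The free energy of the step at 298 K comes to 4.7 kcal/mol. From the twist-boat, the ring faces a return barrier of 5.8 kcal/mol in electronic energy. The potential approximates ωB97M-V in def2-TZVPD. One last boundary belongs to the walk itself, and you carry it with the values. Other ways out of this chair, and the other chair, were not computed.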